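`CC/[CH:5]=[N+:3](/C)[O-:4].FC(F)(F)[C:1]#[C:7]C(F)(F)F`

The ring of reacting atoms at the saddle point of this step has five members, C5, N3, O4, C7 and C1, and the reaction as drawn shows where each of them comes from: `CC/[CH:5]=[N+:3](/C)[O-:4].FC(F)(F)[C:1]#[C:7]C(F)(F)F>>CC[C@@H:5]1[N:3](C)[O:4][C:7](C(F)(F)F)=[C:1]1C(F)(F)F`. As drawn, from left to right, this step is a 1,3-dipolar cycloaddition of a nitrone to an alkyne. Three of these atoms belong to the nitrone `CC/[CH:5]=[N+:3](/C)[O-:4]`, in which a double bond joins C5 to N3 and a single bond joins N3 to O4. N3 carries a formal positive charge and O4 a formal negative charge. C5 is the carbon end of this unit and bears an ethyl group and one hydrogen. N3 bears a methyl group, so it is joined to three atoms in all: C5, O4 and the methyl carbon. O4 is joined to N3 alone. The other two ring atoms belong to the alkyne `FC(F)(F)[C:1]#[C:7]C(F)(F)F`. C1 and C7 are joined by a triple bond, and each of them bears a trifluoromethyl group, so the two alkyne carbons carry the same substituent and the labels alone tell one from the other. Two bonds form between the two molecules: C5-C1 joins the carbon end of the nitrone to one alkyne carbon, and O4-C7 joins the oxygen end to the other. C5-N3 drops to a single bond, and C1-C7 goes from a triple bond to a double bond. N3 and O4 stay joined, by a bond drawn single on both sides of the arrow. In the product `CC[C@@H:5]1[N:3](C)[O:4][C:7](C(F)(F)F)=[C:1]1C(F)(F)F` the atoms C5, N3, O4, C7 and C1 therefore stand in one closed ring, and the formal charges on N3 and O4 are gone. C5 is now a ring carbon with four different neighbours, the ethyl group, the hydrogen, N3 and C1, and it is drawn with a defined configuration. N3 is a neutral ring nitrogen that still bears its methyl group. C1 and C7 are the doubly bonded ring carbons, C1 next to C5 and C7 next to O4, and each still bears its trifluoromethyl group. At B3LYP-D3(BJ)/def2-SVP in the gas phase: electronic energies, counted from the complex of the two partners; a bond's progress is the share made of its change in Wiberg bond order between the path's two ends. The step has a barrier of 8.3 kcal/mol and a reaction energy of -47.6 kcal/mol. At the saddle point C5-C1 measures 2.31 Å (bond order 0.27) and O4-C7 measures 2.04 Å (bond order 0.33). On the mean the two forming bonds have come 27% of their way at the saddle point; the 258 steps of its class computed alike show a median of 31%, eight of ten between 28% and 33%: this step lies at the lower edge of that span, within a point of its end. Up to a reaction energy of -43.2 kcal/mol, their median, these steps make up the more downhill half, with saddle points at a median of 29%; the other half at 32%: in this class the bonds have come less far at the saddle points of the more downhill steps; this step is of the more downhill half. Three classes computed alike, in the order of their median reaction energies, each with that median and with the median of how far the bonds have come at its saddle points: this step's own class, 258 steps: -43.2 kcal/mol, 31%; 119 steps of the kind a [2+2] cycloaddition of two ketenes to a 4-alkylidene beta-lactone (the diketene type): -30.8 kcal/mol, 33%; 184 steps of the kind a [1,5]-sigmatropic shift of an acyl group around a cyclopentadiene ring: -2.7 kcal/mol, 49%. Within 3 points of the median of this step's class: there lie eight of ten or more of its steps, and so much a next step of the class has to allow for; less far the more downhill that next step is.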